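Start with what you can read off the drawing, the groups on and next to the reacting atoms: `O=c1o[cH:1][cH:5][c:2](-c2ccccc2)[cH:4]1.OC[C:8]#[CH:7]>>O=C1O[C@H:1]2[CH:5]=[C:2](c3ccccc3)[C@@H:4]1[C:8](CO)=[CH:7]2`. The step drawn here, read from left to right, is a Diels-Alder reaction of a 2-pyrone with an alkyne.

What sits on the pyrone? Its six-membered ring holds one oxygen atom and one carbonyl carbon, and the other four ring atoms run C1, C5, C2, C4. C1 carries a hydrogen and is joined to the ring oxygen. C4 carries a hydrogen and is joined to the carbonyl carbon. C2, the neighbour of C4, carries the phenyl group, and C5 carries a hydrogen. As drawn, the double bonds of this stretch are C5-C1 and C4-C2.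

And the alkyne? It has a terminal triple bond: C7 carries a hydrogen, and C8 carries the hydroxymethyl group.

Which bonds change? Two bonds form, both to the alkyne: C4-C8 forms and C1-C7 forms. You can see how the partners are paired: the hydrogen-bearing alkyne carbon joins the ring carbon beside the ring oxygen, and the carbon with the hydroxymethyl group joins the ring carbon beside the carbonyl carbon. Inside the pyrone, C4-C2 drops to a single bond, C5-C1 drops to a single bond, and C2-C5 rises to a double bond. C8-C7, a triple bond in the alkyne, becomes a double bond.

What is new in the product? A six-membered all-carbon ring, C1, C5, C2, C4, C8, C7, with the ring ester group spanning C1 and C4 as a bridge. C1 and C4 each keep their hydrogen and now carry four single bonds.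

The geometries come from B3LYP-D3(BJ)/def2-SVP; the barriers, electronic energies in the gas phase, count from the separated molecules. The barrier of this step: 25.9 kcal/mol at B3LYP/def2-SVP; 16.9 kcal/mol at B3LYP-D3(BJ)/def2-SVP; the move, -9.0 kcal/mol. Its class, 163 steps computed alike, has a median of -9.9 kcal/mol for that change, with eight of ten from -11.0 kcal/mol to -8.7 kcal/mol: this step lies inside that span. The barrier at B3LYP/def2-SVP with the class's median added came within 1.2 kcal/mol of the barrier at B3LYP-D3(BJ)/def2-SVP in eight of ten or more of these steps: allow for as much on a next step of the class. For this step too the sum came within the allowance: 16.0 kcal/mol, 0.9 kcal/mol from its barrier at B3LYP-D3(BJ)/def2-SVP; taken as it is, the barrier at B3LYP/def2-SVP misses that at B3LYP-D3(BJ)/def2-SVP by 9.0 kcal/mol; this step is one of the 163 steps counted.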